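In `CCOC(=O)[C@@:6]1(C)[CH:9]=[CH:2][CH2:5]1>>CCOC(=O)/[C:6](C)=[CH:9]\[CH:2]=[CH2:5]`, the substituents of the reactant stand on one ring carbon: C6 bears a methyl group and an ethyl ester group, the latter attached through its carbonyl carbon, and C6 carries no hydrogen. As drawn, from left to right, this step is an electrocyclic ring opening of a cyclobutene. The ring of the reactant has four carbon atoms, joined in the sequence C6, C9, C2, C5 and back to C6. C9 and C2 are the two alkene carbons, each with one hydrogen, and they share the ring's double bond. C5 is a methylene carbon, joined to C2 on one side and to C6 on the other. As drawn, C6 is a stereocentre with four different neighbours: the methyl carbon, the ester carbonyl carbon, C9 and C5. The ester group is thus attached directly to a reacting atom, while its own bonds stay as they are in both drawn structures. In this step, C6-C5 breaks; it is the one ring bond lost. C6-C9 rises to a double bond, C2-C5 rises to a double bond, and C9-C2 drops to a single bond. The product is an open-chain conjugated diene. Its new double bonds are C6-C9 and C2-C5: C6 now bears the methyl group and the ester group and is no longer a stereocentre, and C5 is a terminal methylene carbon. The ester group and C2 are drawn cis across C6-C9. Geometries from B3LYP-D3(BJ)/def2-SVP; on them electronic energies in the gas phase, barriers from the reactant at its lowest located minimum. Between B3LYP/def2-SVP and B3LYP-D3(BJ)/def2-SVP this step's barrier moves by -1.1 kcal/mol: from 31.2 kcal/mol to 30.1 kcal/mol. Eight of ten of the 208 steps of its class computed alike show a move between -1.0 kcal/mol and +0.1 kcal/mol, with a median of -0.7 kcal/mol: this step lies under the lower end of that span. Add the class's median to a barrier at B3LYP/def2-SVP: in eight of ten or more of these steps the sum lay within 0.8 kcal/mol of the barrier at B3LYP-D3(BJ)/def2-SVP; on a next step of the class allow for as much. Tried on this step: 30.5 kcal/mol expected, 30.1 kcal/mol found at B3LYP-D3(BJ)/def2-SVP: off by 0.4 kcal/mol, inside the allowance.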